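Across this step every bond stays as it is, and the pyrazolopyrimidine core keeps its fluorophenyl hydrazone arm on the pyrimidine ring: `Fc1ccc(/C=N/Nc2nc[n:8][c:9]3c2c[n:5][n:6]3-[c:4]2[cH:2]ccc3[nH]c[n:3][c:7]32)cc1`. Both geometries and energies were computed with a neural network potential, OrbMol v2. The fluorophenyl ring and its imine link lie at the far end of the core and simply ride along. The benzimidazole is joined through its C4 to N6 of the pyrazole ring, and the turn about N6-C4 carries the whole benzimidazole with it. The step is a rotation around the bond between two aromatic rings, by way of the flat form. Of the four atoms beside the axis, N5 is bare, C9 belongs to a fused ring, C2 bears a hydrogen and C7 belongs to a fused ring.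

Now look at what those atoms carry. N8 sits on C9 in the pyrimidine ring, N3 sits on C7 in the imidazole ring, and H2 sits on C2, while N5 is bonded to N6 in the pyrazole ring.

The drawing leaves several things open. How far from a common plane do the ring systems sit at the start? Which atoms meet as they pass through it, and how near do they come? Does the angle at C4 open, or does the axis stretch? How much energy does the passage take, and do the start and the end come out level?

Take the shape first. In the flat form C9 lines up with C2, and N5 with C7. The twist about N6-C4 is about 50° at the start, 0° at the saddle and about 50° at the end. The torsion C9-N6-C4-C7 measures 180° in the transition state. Where C9 passes C2, the nearest approach is N8···H2 at 2.18 Å. The potential mimics ωB97M-V in def2-TZVPD. On the edge where N5 faces C7, the closest contact at the saddle point is N5···N3 at 2.81 Å. The angle N6-C4-C7 reads 122° at the saddle point, against 121° at the start and 121° at the end. N6-C4 stays at 1.42 Å throughout. A second flat form, C9 beside C7, was left out.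

Now the energies. Counting starts at the starting minimum, with gas-phase electronic energy. End minus start comes to 0.0 kcal/mol, and the two count as level. The passage takes a barrier of 2.7 kcal/mol. One initial conformer lies behind the barrier.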